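`c1cc(-[c:1]2[cH:9]cc[c:5]([O:8][CH2:10][CH:4]=[CH2:6])[cH:2]2)co1`

On the board we have a benzene ring with two substituents. C5 carries the ether oxygen O8, and C1 carries a furan ring. C2 stands between these two carbons and bears one hydrogen. O8 also carries the allyl chain, with C10 as the methylene next to oxygen, C4 as the middle carbon and C6 as the terminal methylene, double-bonded to C4. We write the step out in full: `c1cc(-[c:1]2[cH:9]cc[c:5]([O:8][CH2:10][CH:4]=[CH2:6])[cH:2]2)co1>>C1=C[CH:9]=[C:1](c2ccoc2)[C@@H:2]([CH2:6][CH:4]=[CH2:10])[C:5]1=[O:8]`. The step drawn here, read from left to right, is a Claisen-type [3,3]-sigmatropic rearrangement of an allyl vinyl or allyl aryl ether, sulfide or amine.

Reading the two sides against each other, we see C2-C6 form and O8-C10 break. In the drawing, C5-O8 rises to a double bond and C10-C4 rises to a double bond, while C4-C6 drops to a single bond. In the ring, C2-C5 and C1-C2 drop to single bonds, and C9-C1 rises to a double bond.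

What would one expect from these structures alone? The forecaster judged that the furan ring would raise the barrier slightly above that of the unsubstituted allyl phenyl ether. The forecaster reasoned that O8-C10 should change before C2-C6, because it mistook the carbon-oxygen bond for the weaker one, though C2-C6 in the dienone has the lower dissociation energy. The forecaster inferred a late transition state, since the dienone product should be high in energy. The forecaster pictured a single passage with no intermediate, and it concluded that the path should run in one stage.

Now we take the path itself. The setting, unless another is named: electronic energy, B3LYP-D3(BJ)/def2-SVP, the gas phase, with a barrier measured from the minimum at the reactant end of the path. The bond orders are of Wiberg's kind, in the IAO basis. Our eyes go to C2-C6 and O8-C10: at 1% of the stretch of the path in which the bonds change, the electronic energy at B3LYP-D3(BJ)/def2-SVP in the gas phase is 11.6 kcal/mol above the minimum at the reactant end of the path, with C2-C6 at 2.63 Å (bond order 0.04), O8-C10 at 1.47 Å (0.89). Next we read C2-C6 and O8-C10 again: at 53% of that stretch the energy is 31.8 kcal/mol, with C2-C6 at 2.20 Å (bond order 0.37), O8-C10 at 2.09 Å (0.32). The point at 53% of that stretch is not the path's end: its energy stands 23.1 kcal/mol above the minimum at the product end of the path. The calculation gives an 8.7 kcal/mol reaction energy at B3LYP-D3(BJ)/def2-SVP in the gas phase, in electronic energy, between the minima at the two ends of the path.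

How high is the barrier? We write down a barrier of 38.0 kcal/mol at ωB97M-V/def2-TZVP//B3LYP-D3(BJ)/def2-SVP in the gas phase, in electronic energy, above the minimum at the reactant end of the path. Beside it stands a barrier of 31.8 kcal/mol at B3LYP-D3(BJ)/def2-SVP in the gas phase, in electronic energy, above the minimum at the reactant end of the path. The blind forecast of 33.0 kcal/mol for the barrier in electronic energy above the minimum at the reactant end of the path at B3LYP-D3(BJ)/def2-SVP in the gas phase was 1.2 kcal/mol too high, which counts as a hit.

Where does the transition state lie? The blind forecast that the transition state would be late does not hold: early or late is judged here by the bond orders: on average the two forming and breaking bonds have come 53% of their way at the transition state (early under 40%, late over 60%), which makes it central; the place on the way, in per cent of the stretch, is a second measure.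

And do the two bonds change together or one after the other? O8-C10 reaches half of its change at 41% of the stretch of the path in which the bonds change, and C2-C6 reaches half of its change at 61% of that stretch. At the transition state, O8-C10 is further along than C2-C6. The blind forecast that O8-C10 would change before C2-C6 along the path has the numbers leaning its way: they put O8-C10 ahead, though not by enough on every measure for a firm call.

How many stages does the path have? The forecast that the path would run in one stage holds: the path has a single stage.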